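Notes to self on the allyl aryl ether step, `CC[c:8]1[cH:5][cH:9][c:6]([O:2][CH2:1][CH:12]=[CH2:11])[cH:4][cH:10]1>>CC[C:8]1=[CH:5][C@H:9]([CH2:11][CH:12]=[CH2:1])[C:6](=[O:2])[CH:4]=[CH:10]1`.

Start with what sits where. In `CC[c:8]1[cH:5][cH:9][c:6]([O:2][CH2:1][CH:12]=[CH2:11])[cH:4][cH:10]1` the oxygen O2 hangs on ring carbon C6 and carries the allyl chain, which runs C1, C12, C11, with the terminal methylene at C11. Next to C6 in the six-membered ring are C9 and C4, each bearing a hydrogen. The ethyl group is on C8, opposite C6, so it is attached to none of the atoms that make or lose a bond. C5 and C10 fill the remaining two ring positions.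

Now the bookkeeping toward `CC[C:8]1=[CH:5][C@H:9]([CH2:11][CH:12]=[CH2:1])[C:6](=[O:2])[CH:4]=[CH:10]1`. C9-C11 forms, and O2-C1 breaks. C6-O2 rises to a double bond, which gives the ketone of the product. In the allyl part C1-C12 rises to a double bond while C12-C11 drops to a single bond, so the chain ends up attached through its other end. C9 keeps its hydrogen and becomes a stereocentre with four substituents. The ring is left with two double bonds, drawn at C5-C8 and C10-C4. The atoms that take part directly are O2, C1, C12, C11, C9 and C6, and at the saddle point they are arranged as a chair.

Conventions before any energy: the level is B3LYP-D3(BJ)/def2-SVP in the gas phase and the energies are given in electronic energy, unless something else is named; a barrier is counted from the reactant at its lowest located minimum. The saddle point and the minima on both sides were optimised at that level only; every other level is a single point on those structures.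

Questions to keep open. How high is the barrier at the geometry's own level? What does each of the other levels make of it? What does the reaction energy come to at each level? By how much does each barrier differ from the starting value, and in which direction?

Barriers, with the basis sets of one family, then the other two levels: the barrier in electronic energy above the reactant at its lowest located minimum in the gas phase, always with the saddle point and the minima on both sides as optimised at B3LYP-D3(BJ)/def2-SVP, comes to 34.3 kcal/mol at B3LYP-D3(BJ)/def2-SVP, 32.3 kcal/mol at B3LYP-D3(BJ)/6-31G(d), 32.1 kcal/mol at B3LYP-D3(BJ)/def2-TZVP, 41.5 kcal/mol at M06-2X/def2-TZVP and 37.6 kcal/mol at PBE0-D3(BJ)/def2-SVP.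

Reaction energies next, same order. For the geometry's own level the calculation yields a 10.0 kcal/mol reaction energy in electronic energy between the separate, relaxed molecules of the two sides at B3LYP-D3(BJ)/def2-SVP in the gas phase. The second basis set has a 9.1 kcal/mol reaction energy in electronic energy between the separate, relaxed molecules of the two sides at B3LYP-D3(BJ)/6-31G(d)//B3LYP-D3(BJ)/def2-SVP in the gas phase. With the third basis set comes an 8.9 kcal/mol reaction energy in electronic energy between the separate, relaxed molecules of the two sides at B3LYP-D3(BJ)/def2-TZVP//B3LYP-D3(BJ)/def2-SVP in the gas phase. Then there is an 11.8 kcal/mol reaction energy in electronic energy between the separate, relaxed molecules of the two sides at M06-2X/def2-TZVP//B3LYP-D3(BJ)/def2-SVP in the gas phase. Finally I get a 9.7 kcal/mol reaction energy in electronic energy between the separate, relaxed molecules of the two sides at PBE0-D3(BJ)/def2-SVP//B3LYP-D3(BJ)/def2-SVP in the gas phase.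

Shifts in the barrier, same order again. Going from B3LYP-D3(BJ)/def2-SVP to B3LYP-D3(BJ)/6-31G(d)//B3LYP-D3(BJ)/def2-SVP, in electronic energy in the gas phase, lowers the barrier, counted from the reactant at its lowest located minimum, by 2.0 kcal/mol. Going from B3LYP-D3(BJ)/def2-SVP to B3LYP-D3(BJ)/def2-TZVP//B3LYP-D3(BJ)/def2-SVP, in electronic energy in the gas phase, lowers the barrier, counted from the reactant at its lowest located minimum, by 2.2 kcal/mol. Going from B3LYP-D3(BJ)/def2-SVP to M06-2X/def2-TZVP//B3LYP-D3(BJ)/def2-SVP, in electronic energy in the gas phase, raises the barrier, counted from the reactant at its lowest located minimum, by 7.1 kcal/mol. Going from B3LYP-D3(BJ)/def2-SVP to PBE0-D3(BJ)/def2-SVP//B3LYP-D3(BJ)/def2-SVP, in electronic energy in the gas phase, raises the barrier, counted from the reactant at its lowest located minimum, by 3.2 kcal/mol.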